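Notes for later. Bonds to break in `C[Se][C@H]1C[C@H:2]2[C:4](=O)[O:3][C@@H:8]1[CH:1]=[CH:5]2>>O=[C:4]=[O:3].C[Se][C@H]1C[CH:2]=[CH:5][CH:1]=[CH:8]1` are C2-C4 and C8-O3, and the drawing shows no link forming between atoms that start apart. The step drawn here, read from left to right, is a retro-Diels-Alder loss of carbon dioxide from the bicyclic adduct of a 2-pyrone and an alkene.

The reactant `C[Se][C@H]1C[C@@H:2]2[CH:5]=[CH:1][C@H:8]1[O:3][C:4]2=O` is a bicycle with C2 and C8 as its bridgeheads. Three two-atom bridges join them: the lactone link of C4 and O3, the alkene of C1 and C5, and a saturated bridge made of a methylene carbon and a carbon that carries a methylselanyl group. Any two of these bridges, with the bridgeheads, make a six-membered ring. Now the attachments, which are easy to mix up. C2 is bonded to C4, C5 and the methylene carbon, and it bears one hydrogen. C8 is bonded to O3, C1 and the selenium-bearing carbon, and it also bears one hydrogen. So the carbonyl carbon C4 stands directly on C2, the ring oxygen O3 stands directly on C8, and the methylselanyl group stands on the ring carbon next to C8. C1 and C5 carry hydrogen alone.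

Cutting C2-C4 and C8-O3 frees C4, O3 and the carbonyl oxygen as one small molecule, `O=[C:4]=[O:3]`. O3-C4 rises to a double bond. The carbon ring remains as `C[Se][C@@H]1[CH:8]=[CH:1][CH:5]=[CH:2]C1`, a six-membered ring. C2-C5 rises to a double bond. C1-C8 rises to a double bond. C5-C1 drops to a single bond. So the alkene of the reactant gives way to a diene running through C2, C5, C1 and C8, with both former bridgeheads now at its ends. C2 and C8 are stereocentres in the reactant and plain alkene carbons in the product. The selenium-bearing carbon is the one stereocentre left in the ring, and it still stands next to C8, with the methylene carbon next to C2.

How far a bond has come means the share that it has made of its change in Wiberg bond order between the path's two ends; energies are electronic, at B3LYP-D3(BJ)/def2-SVP, in the gas phase, counted from the minimum at the reactant end of the path. The barrier comes to 31.5 kcal/mol, the reaction energy to -12.8 kcal/mol. The saddle point has C2-C4 at 1.77 Å (bond order 0.61) and C8-O3 at 2.20 Å (bond order 0.26). There the two breaking bonds have come 53% of their way on the mean; in its class, 246 steps computed alike, the median is 54% and eight of ten lie between 53% and 55%: this step lies at the lower edge of that span, within a point of its end. Of these steps the half with a reaction energy of -9.5 kcal/mol or under has its saddle points at a median of 54%, the other half at 54%: within a point of each other: in this class the two halves do not part; this step is of the more downhill half. Three classes computed alike, in the order of their median reaction energies, each with that median and with the median of how far the bonds have come at its saddle points: a retro-Diels-Alder loss of carbon dioxide from the bicyclic adduct of a 2-pyrone and an alkyne, 372 steps: -53.4 kcal/mol, 39%; this step's class, 246 steps: -9.5 kcal/mol, 54%; a loss of carbon monoxide from a furan-2,3-dione to an alpha-oxoketene, 328 steps: +19.0 kcal/mol, 68%. Of every 100 steps of this step's class 0 have the bond in C2-C4's place further along at the saddle point, 100 the one in C8-O3's place, and in 0 the two are level or no call can be made; in this step C8-O3 is the further along. In this step's class the bonds have come within one point of the class's median in eight of ten or more of the steps: so much to allow for on a next step of the class. On the same geometries the more reliable ωB97M-V/def2-TZVP gives this step a barrier of 39.1 kcal/mol and a reaction energy of -8.7 kcal/mol.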